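In `C/C(C1CCC1)=[C:2]1/[CH2:5][C:9](=O)[O:7]1>>CC(C1CCC1)=[C:2]=[O:7].O=[C:9]=[CH2:5]`, C2 carries a double bond to a carbon that bears a methyl group and a cyclobutyl group, C5 is a methylene carbon with two hydrogens, and C9 is a carbonyl carbon with its own oxygen outside the ring. As drawn, from left to right, this step is a [2+2] cycloreversion of a 4-alkylidene beta-lactone to two ketenes. The left side is one molecule, a lactone ring of four members with an alkylidene group on it. In that ring, C2 is joined to C5 and O7, and C9 is joined to C5 and O7. The right side is two molecules. One is `CC(C1CCC1)=[C:2]=[O:7]`, a ketene with C2 at its centre, O7 at one end, and the carbon bearing the methyl and cyclobutyl groups at the other. The other is `O=[C:9]=[CH2:5]`, ketene itself, with C9 at its centre, C5 as the methylene end, and the former carbonyl oxygen of the lactone at the other end. Two bonds break: C5-C2 and C9-O7. C5-C9 rises to a double bond, and O7-C2 rises to a double bond. One set of geometries, optimised at B3LYP-D3(BJ)/def2-SVP, serves both levels; each reaction energy is taken between the separate, relaxed molecules of the two sides; all energies are electronic energies in the gas phase. This step's reaction energy is 30.6 kcal/mol at B3LYP-D3(BJ)/def2-SVP and 24.4 kcal/mol at B3LYP-D3(BJ)/def2-TZVP: the reaction energy shifts by -6.2 kcal/mol. Within the class, over 54 counted steps, shifts run from -7.4 kcal/mol to -6.0 kcal/mol in eight cases of ten, with a median of -6.3 kcal/mol; this step, one of those counted, lies inside that span. As to a further step of the class, its reaction energy at B3LYP-D3(BJ)/def2-SVP less 6.3 kcal/mol stands for the one at B3LYP-D3(BJ)/def2-TZVP, usually to within 1.1 kcal/mol, that span's farthest reach from its median; that margin is on the change of level alone. For this step the rule yields 30.6 kcal/mol less 6.3 kcal/mol, that is 24.3 kcal/mol, where B3LYP-D3(BJ)/def2-TZVP gives 24.4 kcal/mol, 0.1 kcal/mol away, inside the margin.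

How often such an estimate holds was counted on some computed cases of the class; for further cases it may hold less often.

B3LYP-D3(BJ)/def2-TZVP puts this step's reaction energy too low: on the same geometries ωB97M-V/def2-TZVP gives +30.8 kcal/mol.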